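Which bonds have to be made and broken in `[CH2:6]=[N+:8]=[N-:4].CC(C)/[CH:9]=[CH:1]/C>>CC(C)[C@H:9]1[N:4]=[N:8][CH2:6][C@@H:1]1C`, and how far does the barrier of this step depend on the kind of calculation?

The step drawn here, read from left to right, is a 1,3-dipolar cycloaddition of a diazo compound to an alkene.

Two bonds have to be made: C6-C1 and N4-C9. As drawn, none has to be broken outright. C6-N8 drops to a single bond, and C1-C9 drops to a single bond.

Now let us look at what carries those atoms. One partner is diazomethane, `[CH2:6]=[N+:8]=[N-:4]`. Its three heavy atoms form a chain that runs C6, N8, N4. C6 is a methylene end with two hydrogens, joined by a double bond to N8. N8 carries the formal plus charge, and N4, at the other end of the chain, carries the formal minus charge.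

The other partner is `CC(C)/[CH:9]=[CH:1]/C`, an open-chain alkene whose double bond joins C1 and C9 and is drawn trans. C1 bears a methyl group and one hydrogen, and C9 bears an isopropyl group and one hydrogen.

The pairing as drawn puts the methylene end C6 on the methyl-bearing C1, and N4 on the isopropyl-bearing C9. At the saddle point the reacting atoms C6, N8, N4, C9 and C1 form a ring of five atoms.

The product is `CC(C)[C@H:9]1[N:4]=[N:8][CH2:6][C@@H:1]1C`. What is new in it is a five-membered ring closed by C6-C1 and N4-C9, with no formal charges left. N8 and N4 stand joined by a double bond, as they are drawn in diazomethane, and C1 and C9 are now stereocentres.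

Counted from the separated molecules: electronic energies, gas phase, geometries from B3LYP-D3(BJ)/def2-SVP throughout.

From B3LYP-D3(BJ)/def2-SVP to ωB97M-V/def2-TZVP this step's barrier goes from 15.4 kcal/mol to 19.4 kcal/mol: by +4.0 kcal/mol.

For that change the class's median is +4.0 kcal/mol over 633 steps computed alike; eight of ten lie between +3.2 kcal/mol and +5.8 kcal/mol; this step lies inside that span.

In eight of ten or more of these steps the class's median, added to the barrier at B3LYP-D3(BJ)/def2-SVP, gave the barrier at ωB97M-V/def2-TZVP to within 1.8 kcal/mol: on a next step of the class computed alike allow for that much.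

For this step the sum is 19.4 kcal/mol and the barrier at ωB97M-V/def2-TZVP 19.4 kcal/mol: 0.0 kcal/mol apart, within the allowance.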